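`C[N:1]=[N+:7]=[N-:5].C=[C:3](C)[NH2:9]`

Five atoms make up the ring in which the bonds change at the saddle point: N1, N7 and N5 of the azide, C3 and N9 of the enamine. The step joins `CN=[N+]=[N-]` and `C=C(C)N` to give `C=C(C)N(C)/N=N\N`; with labels it reads `C[N:1]=[N+:7]=[N-:5].C=[C:3](C)[NH2:9]>>C=[C:3](C)[N:1](C)/[N:7]=[N:5]\[NH2:9]`. In the reactants as drawn, N1 carries the methyl group of the azide and N5 is its terminal nitrogen with the formal negative charge. C3 is the carbon of the enamine that holds the amino nitrogen N9, a methyl group and the methylene end. In the product the amino group stands on N5 and the propenyl carbon on N1. Two bonds form, N9-N5 and N1-C3, while C3-N9 breaks; the amino group thus passes from carbon to the far end of the three-nitrogen chain, and the azide is inserted between C3 and N9. The product is an open chain.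

The saddle point and the minima on both sides were optimised at B3LYP-D3(BJ)/def2-SVP; every other level enters as a single point on those structures. How high is the barrier to this exchange of partners, and by how much does the number differ from one level to another? As for conventions, energies are given in electronic energy at B3LYP-D3(BJ)/def2-SVP in the gas phase, unless something else is named, and a barrier is counted from the separated molecules.

The shifts are taken in the order of the levels' names, starting with the same basis set. Set against B3LYP-D3(BJ)/def2-SVP, B3LYP/def2-SVP//B3LYP-D3(BJ)/def2-SVP raises the barrier, counted from the separated molecules, by 6.8 kcal/mol, both in electronic energy in the gas phase. With the next level the basis set changes as well: set against B3LYP-D3(BJ)/def2-SVP, M06-2X/def2-TZVP//B3LYP-D3(BJ)/def2-SVP raises the barrier, counted from the separated molecules, by 2.2 kcal/mol, both in electronic energy in the gas phase. For the third of these levels, set against B3LYP-D3(BJ)/def2-SVP, ωB97M-V/def2-TZVP//B3LYP-D3(BJ)/def2-SVP moves the barrier, counted from the separated molecules, by 0.4 kcal/mol, which counts as about the same, both in electronic energy in the gas phase.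

The statement concerns these levels and this one saddle point, and it ranks none of them. As for the barriers themselves, with the saddle point and the minima on both sides kept as optimised at B3LYP-D3(BJ)/def2-SVP, the barrier in electronic energy above the separated molecules in the gas phase comes to 52.9 kcal/mol at B3LYP-D3(BJ)/def2-SVP, 59.6 kcal/mol at B3LYP/def2-SVP, 55.1 kcal/mol at M06-2X/def2-TZVP and 52.4 kcal/mol at ωB97M-V/def2-TZVP.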